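`COC(=O)[C:8]1=[CH:3][CH:7]=[CH:6][CH2:5][S:9]1>>COC(=O)[C:8](/[CH:3]=[CH:7]\[CH:6]=[CH2:5])=[S:9]`

`CCO[C:8]1=[CH:3][CH:7]=[CH:6][CH2:5][S:9]1>>CCO[C:8](/[CH:3]=[CH:7]\[CH:6]=[CH2:5])=[S:9]`

As drawn, from left to right, either reaction is a six-electron ring opening of a 2H-thiopyran, in which the bond from sulfur to the saturated ring carbon breaks, to an open-chain thiocarbonyl compound with a cis middle double bond.

Both reactions start from the same six-membered ring, made of sulfur S9 and five carbons. Going round it, S9 is bonded to C8, C8 is double-bonded to C3, C3 is bonded to C7, C7 is double-bonded to C6, C6 is bonded to the methylene carbon C5, and C5 closes the ring back to S9. The same bond goes in both: S9-C5 breaks, and no new bond forms between atoms that started apart. The double bonds then shift along the chain. S9-C8 rises to a double bond, C3-C8 drops to a single bond, C7-C3 rises to a double bond, C6-C7 drops to a single bond, and C5-C6 rises to a double bond. The one change sits on C8, next to S9, the sulfur end of the breaking bond. The methoxycarbonyl member has its ester group joined there through the carbonyl carbon, and the ethoxy member has its ethoxy group joined there through oxygen. Each group stays on C8, so each product has it on the thiocarbonyl carbon, at the far end of a chain that finishes in a methylene end at C5.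

No structure is optimised anew for either level: the geometries are those of B3LYP-D3(BJ)/def2-SVP; the numbers compared are electronic energies in the gas phase; no lower barrier is named where the two lie within 1.0 kcal/mol; both members' barriers are counted from the reactant at its lowest located minimum.

For the methoxycarbonyl member the barrier at M06-2X/def2-TZVP is 34.7 kcal/mol, for the ethoxy member it is 25.4 kcal/mol, a gap of 9.3 kcal/mol with the ethoxy member as the lower.

At ωB97M-V/def2-TZVP one finds a barrier of 35.8 kcal/mol for the methoxycarbonyl member and of 26.1 kcal/mol for the ethoxy member: the ethoxy member has the lower one, by 9.7 kcal/mol.

With the change of level the methoxycarbonyl member's barrier moves by +1.1 kcal/mol and the ethoxy member's by +0.7 kcal/mol; the ethoxy member's barrier less the methoxycarbonyl member's makes a gap of -9.3 kcal/mol before the change and of -9.7 kcal/mol after, a move of 0.4 kcal/mol.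

Taking the counted pairs of the class together, 263 pairs of 242 reactions, a single barrier moves by a median of 1.2 kcal/mol, the gap of a pair by a median of 0.2 kcal/mol, signs left aside; eight of ten gaps keep within 0.4 kcal/mol; 154 of the pairs have a gap that is called at M06-2X/def2-TZVP: at ωB97M-V/def2-TZVP the order is kept in 148 of these, turned round in none and too close to call in 6; the count holds this pair too.

If a further pair of this class is in question, what the gap is at M06-2X/def2-TZVP serves as the estimate at ωB97M-V/def2-TZVP, and 0.4 kcal/mol is what eight of ten keep within; a barrier by itself moves by 1.2 kcal/mol in the median, at least twice as far as a gap (0.2 kcal/mol); what is counted is how the change of level carries through a pair, not the error of either level.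

The gap of this pair moves by 0.4 kcal/mol, which lies within the 0.4 kcal/mol of eight in ten; the order of the two holds, with the ethoxy member the lower at M06-2X/def2-TZVP as at ωB97M-V/def2-TZVP.

How often such an estimate holds was counted on some computed cases of the class; for further cases it may hold less often.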